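Let us put the step on the board: `CO[c:6]1[cH:4][cH:9]o[cH:7]1.COC(OC)[CH:3]=[O:1]>>COC(OC)[C@H:3]1[C@H:9]2O[C@H:7]([C:6](OC)=[CH:4]2)[O:1]1`. We read the left side atom by atom. In the five-membered ring, C7 and C9 are the two carbons bonded to the ring oxygen, and each carries one hydrogen. C6 stands next to C7 and bears the methoxy group, while C4 links C6 to C9. In the other molecule, C3 carries one hydrogen, the dimethoxymethyl group and the double bond to O1.

As drawn, from left to right, this step is a hetero-Diels-Alder reaction of a diene with a heterodienophile.

C9-C3 and C7-O1 are the two bonds that form. C3-O1 drops to a single bond, C9-C4 and C6-C7 drop to single bonds, and C4-C6 rises to a double bond. The reacting atoms make a ring of six atoms at the transition state, which is exo, with dimethoxymethyl as the reference group.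

What should the climb cost? From the structures one would expect the ring to surrender part of its stabilisation in the transition state, and that should raise the barrier above that of an open-chain diene. The forecaster reasoned that the methoxy group on C6 would help a polarised approach of C3 toward C9, but this is probably mistaken, since that group makes C7, not C9, the more nucleophilic end of the diene. The forecaster judged that the dimethoxymethyl group would make the aldehyde a somewhat better electrophile. The forecaster reasoned that the gas phase would offer no polar stabilisation, and that the barrier should stay high for that reason.

And where should the step end? The forecaster argued that losing the ring's stabilisation would offset much of the gain from trading two pi bonds for two sigma bonds. The forecaster expected the acetal at C7 and the enol ether to give some back. One would then expect a step that ends downhill of the separated molecules.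

Now we turn to the numbers, and for all that come, the level is ωB97M-V/def2-TZVP//B3LYP-D3(BJ)/def2-SVP in the gas phase, the energies are given in electronic energy and a barrier is counted from the separated molecules, unless something else is named. For the climb, the calculation gives a barrier of 20.5 kcal/mol at ωB97M-V/def2-TZVP//B3LYP-D3(BJ)/def2-SVP in the gas phase, in electronic energy, above the separated molecules. The blind forecast of 24.0 kcal/mol for the barrier in electronic energy above the separated molecules at ωB97M-V/def2-TZVP//B3LYP-D3(BJ)/def2-SVP in the gas phase turned out 3.5 kcal/mol too high.

We keep the geometries and change the method. On the geometries optimised at B3LYP-D3(BJ)/def2-SVP, the saddle point's and those of the minima on both sides, the barrier in electronic energy above the separated molecules in the gas phase comes to 18.3 kcal/mol at B3LYP-D3(BJ)/def2-SVP, 20.6 kcal/mol at M06-2X/6-311+G(d,p), 21.9 kcal/mol at M06-2X/def2-TZVP, 23.1 kcal/mol at ωB97X-D/def2-TZVP and 20.5 kcal/mol at ωB97M-V/def2-TZVP. Now we read each shift in turn. With B3LYP-D3(BJ)/def2-SVP as the reference, M06-2X/6-311+G(d,p)//B3LYP-D3(BJ)/def2-SVP gives a barrier, counted from the separated molecules, that is 2.3 kcal/mol higher, in electronic energy in the gas phase. Next on the board, with B3LYP-D3(BJ)/def2-SVP as the reference, M06-2X/def2-TZVP//B3LYP-D3(BJ)/def2-SVP gives a barrier, counted from the separated molecules, that is 3.6 kcal/mol higher, in electronic energy in the gas phase. The third entry is this: with B3LYP-D3(BJ)/def2-SVP as the reference, ωB97X-D/def2-TZVP//B3LYP-D3(BJ)/def2-SVP gives a barrier, counted from the separated molecules, that is 4.8 kcal/mol higher, in electronic energy in the gas phase.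

Last come the continuum models, two for each of two solvents. At B3LYP-D3(BJ)/def2-SVP, in electronic energy, a conductor-like polarizable continuum model of acetonitrile in place of the gas phase moves the barrier, counted from the separated molecules, by 0.3 kcal/mol: the two values count as about the same, and at B3LYP-D3(BJ)/def2-SVP, in electronic energy, the SMD (solvation model based on density) continuum model of acetonitrile in place of the gas phase moves the barrier, counted from the separated molecules, by 0.4 kcal/mol: the two values count as about the same. For the second solvent, at B3LYP-D3(BJ)/def2-SVP, in electronic energy, a conductor-like polarizable continuum model of toluene in place of the gas phase moves the barrier, counted from the separated molecules, by 0.2 kcal/mol: the two values count as about the same, and at B3LYP-D3(BJ)/def2-SVP, in electronic energy, the SMD (solvation model based on density) continuum model of toluene in place of the gas phase moves the barrier, counted from the separated molecules, by 0.1 kcal/mol: the two values count as about the same.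

We close on where the step leads. The calculation finds a reaction energy of -8.2 kcal/mol at ωB97M-V/def2-TZVP//B3LYP-D3(BJ)/def2-SVP in the gas phase, in electronic energy, between the separate, relaxed molecules of the two sides. The blind forecast of -7.0 kcal/mol for the reaction energy in electronic energy between the separate, relaxed molecules of the two sides at ωB97M-V/def2-TZVP//B3LYP-D3(BJ)/def2-SVP in the gas phase turned out 1.2 kcal/mol too high, which counts as a hit. The path ends on a reaction energy of -0.2 kcal/mol at ωB97M-V/def2-TZVP//B3LYP-D3(BJ)/def2-SVP in the gas phase, in electronic energy, between the minima at the two ends of the path. Beside it we write a reaction energy of 5.5 kcal/mol at B3LYP-D3(BJ)/def2-SVP in the gas phase, in electronic energy, between the minima at the two ends of the path.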